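In the ketene `O=[C:5]=[CH:2]F`, C2 carries a fluorine and a hydrogen and is double-bonded to C5, which carries no hydrogen and is double-bonded to oxygen on its far side. In the alkene `C1CCC/[CH:7]=[CH:8]/CC1`, C7 and C8 each carry one hydrogen and one methylene group of an eight-membered carbon ring, and their double bond is drawn trans within that ring.

The reaction as drawn is `O=[C:5]=[CH:2]F.C1CCC/[CH:7]=[CH:8]/CC1>>O=[C:5]1[C@@H:2](F)[C@@H:7]2CCCCCC[C@@H:8]12`. As drawn, from left to right, this step is a [2+2] cycloaddition of a ketene with an alkene to a cyclobutanone.

Which bonds are new on the product side? C2-C7 and C5-C8 are new, and they close a four-membered ring of C5, C2, C7 and C8.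

Which bonds are gone? The double bonds of the two reactants are gone: C2-C5 drops to a single bond, and C8-C7 drops to a single bond.

What is the product? It is a bicyclic ketone. C5 is the carbonyl carbon, flanked by C2 and C8. The four-membered ring shares the bond between C7 and C8 with the eight-membered ring, where a chain of six methylene groups links these two atoms. The drawing gives a defined configuration at three stereocentres: C2, C7 and C8.

Electronic energies in the gas phase are used throughout; the two levels differ in how the energy is computed, not in the structures: the geometries are those of B3LYP-D3(BJ)/def2-SVP; a reaction energy is the difference between the separate, relaxed molecules of the two sides. This step's reaction energy is -49.4 kcal/mol at B3LYP/def2-SVP and -54.7 kcal/mol at B3LYP-D3(BJ)/def2-SVP, a shift of -5.3 kcal/mol. Over 85 counted steps of this class, the shift has a median of -6.2 kcal/mol, eight of ten from -7.5 kcal/mol to -5.0 kcal/mol; among those counted, this step lies inside that span. With a further step of this class in hand, the reaction energy at B3LYP-D3(BJ)/def2-SVP is estimated as the one at B3LYP/def2-SVP less 6.2 kcal/mol, usually to within 1.3 kcal/mol, as far as that span reaches from the median; that margin is on the change of level alone. For this step the rule yields -49.4 kcal/mol less 6.2 kcal/mol, that is -55.6 kcal/mol; at B3LYP-D3(BJ)/def2-SVP the calculation gives -54.7 kcal/mol, 0.9 kcal/mol away, inside the margin.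

How often such an estimate holds was counted on some computed cases of the class; for further cases it may hold less often.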